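`C[C:5](=O)[N:3](C)/[CH:7]=[N:2]/c1cccc(Cl)c1`

C5-N2 has to be made and C5-N3 has to be broken in this step: `C[C:5](=O)[N:3](C)/[CH:7]=[N:2]/c1cccc(Cl)c1>>C[C:5](=O)[N:2](c1cccc(Cl)c1)/[CH:7]=[N:3]/C`. The step drawn here, read from left to right, is a 1,3-shift of an acyl group between the two nitrogens of an amidine. In the reactant, C5 is the carbonyl carbon of an acetyl group: it carries its oxygen and a methyl group, and its third neighbour is N3. Besides C5, N3 bears a methyl group and is singly bonded to C7. C7 carries one hydrogen and is doubly bonded to N2. N2 bears a phenyl ring with a chlorine at the meta position. The chain N3, C7, N2 has three atoms, and C5 starts on one end of it and ends on the other. N3-C7 rises to a double bond, and C7-N2 drops to a single bond. The product has the acetyl group on N2, next to the chlorophenyl ring, and N3 now bears its methyl group and the double bond to C7. Counted from the reactant at its lowest located minimum: electronic energies, gas phase, geometries from B3LYP-D3(BJ)/def2-SVP throughout. The barrier of this step: 39.0 kcal/mol at B3LYP-D3(BJ)/def2-SVP; 39.2 kcal/mol at B3LYP-D3(BJ)/def2-TZVP; the move, +0.2 kcal/mol. Eight of ten of the 76 steps of its class computed alike show a move between -0.5 kcal/mol and +1.0 kcal/mol, with a median of +0.2 kcal/mol: this step lies inside that span. A small median move, +0.2 kcal/mol: the allowance is what to mind; for a next step of this class computed alike, add the class's median to its barrier at B3LYP-D3(BJ)/def2-SVP and allow 0.8 kcal/mol either way for the barrier at B3LYP-D3(BJ)/def2-TZVP: in the class itself that held for eight of ten or more of the steps. If nothing is added, this step's barrier at B3LYP-D3(BJ)/def2-SVP is 0.2 kcal/mol off the one at B3LYP-D3(BJ)/def2-TZVP; adding the median gives 39.2 kcal/mol and leaves 0.0 kcal/mol: within the allowance. This step does not belong to the 76 steps counted.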